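What could the forecaster see? It had the structures and the list of bonds that change, and it had no number from any calculation. This is what lay before it: `[CH:4](=[CH2:7])[CH2:3][O:1][C:6]1=[CH:5][C@H](c2ccc(cc2)[C@@H]2CC(C(=C(O)C2)/C(C)=N/OCC)=O)CC(O)=C1/C(C)=N/OCC>>O=C1C(=C(C[C@@H](C1)c1ccc([C@H]2[C@@H:5]([C:6](C(/C(C)=N/OCC)=C(C2)O)=[O:1])[CH2:7][CH:4]=[CH2:3])cc1)O)/C(=N/OCC)C`. In the reactant, O1 joins the allyl carbon C3 to the ring carbon C6, and C6 is double-bonded to C5. In the product, O1 is a ketone oxygen on C6, and the allyl group is bonded to C5 through C7. C3-O1 breaks and C7-C5 forms. The reaction is the Claisen rearrangement of an allyl enol ether.

The drawing fixes which bonds are involved, but it gives no energy and no distance. Those had to be estimated: one barrier and two lengths at the transition state. The forecaster reasoned that the developing ketone at C6 should make the step clearly exothermic, and that this should lower the barrier modestly. It argued that donation from the enol should make C5 nucleophilic, and that a polarised transition state should benefit from this. The forecaster judged that losing the reactant's conjugation should cost energy. It expected C7 to meet resistance at C5, a ring carbon next to the aryl-bearing stereocentre. The forecaster concluded that these effects should roughly cancel, with a small net lowering of the barrier. It pictured a transition state of dissociative character. The forecaster reasoned that oxygen should leave well from this vinylogous acid system, which should stretch C3-O1 slightly further. It expected C7-C5 to stay long at the transition state, since C5 should be hard to reach.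

What does each of these estimates have to be set against? The neural network potential OrbMol v2 provided both energies and geometries. The zero is the starting minimum, in gas-phase electronic energy.

How high does the barrier lie, then? The computation shows a 27.5 kcal/mol barrier. The blind guess of 28.0 kcal/mol for the barrier lies 0.5 kcal/mol over the calculated value. And what separates the two sides in energy? The step carries a -24.1 kcal/mol reaction energy from one end of the path to the other. The path started from a single initial conformer.

Next come the bonds. Bond orders are Wiberg's, taken from GFN2-xTB. How far has each changing bond come? The saddle point shows C7-C5 with a bond order of 0.35 in the transition structure and C3-O1 with a bond order of 0.53. Within the allyl unit it has C4-C3 with a bond order of 1.32 and C7-C4 with a bond order of 1.55. Around C6 it has C6-C5 with a bond order of 1.41 and O1-C6 with a bond order of 1.31.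

That leaves the distances, and the new bond is the one to ask about now. The computation returns C7-C5 at 1.54 Å at the product end of the path, against C7-C5 measuring 2.17 Å in the transition structure. The guess of 2.30 Å for C7-C5 is 0.13 Å longer than the calculated value. What about the bond to oxygen? The optimised structures give C3-O1 at 1.43 Å at the reactant end of the path, against C3-O1 measuring 1.80 Å at the transition state. The forecast of 2.00 Å for C3-O1 is 0.20 Å longer than the calculated value. The potential aims to copy ωB97M-V/def2-TZVPD. The energy of the saddle point was lowered by three tenths of a kcal/mol, a shift fitted to DFT on related steps.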